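`C/[N:2]=[CH:3]/[CH-:7][N+:4]#[C:1]c1ccc(F)cc1`

A: One group differs. C1 carries a 4-fluorophenyl ring in `C/[N:2]=[CH:3]/[CH-:7][N+:4]#[C:1]c1ccc(F)cc1` and an ethyl group in `CC[C:1]#[N+:4][CH-:7]/[CH:3]=[N:2]/C`. The rest of the two reactants is identical.

B: Read the chain for me before we look at any energy.

A: C1 has a triple bond to N4, N4 is joined to C7, C7 to C3, and C3 has a double bond to N2, which bears a methyl group. The two ends of that chain are C1 and N2, so a ring closes. For the 4-fluorophenyl member the step is drawn as `C/[N:2]=[CH:3]/[CH-:7][N+:4]#[C:1]c1ccc(F)cc1>>C[n:2]1[cH:3][cH:7][n:4][c:1]1-c1ccc(F)cc1`, and the product `Cn1ccnc1-c1ccc(F)cc1` holds a five-membered ring.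

B: Then C1-N2 is the new bond, and the varied group sits directly on one of its two atoms. What does the swap do to the barrier? What happens at the transition state, and what happens to the energy of the whole step?

A: Begin with the barrier. Energies are given in electronic energy at ωB97M-V/def2-TZVP//B3LYP-D3(BJ)/def2-SVP in the gas phase and a barrier is counted from the minimum at the reactant end of the path, unless something else is named. On that footing, going from the ethyl member to the 4-fluorophenyl member raises the barrier in electronic energy above the minimum at the reactant end of the path at ωB97M-V/def2-TZVP//B3LYP-D3(BJ)/def2-SVP in the gas phase by 1.9 kcal/mol, from 1.4 kcal/mol to 3.3 kcal/mol.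

B: Now the two transition states. Take the one bond that forms, on the carbon bearing the group.

A: That is C1-N2. For what follows, bond orders are Wiberg bond orders in the IAO basis, at B3LYP-D3(BJ)/def2-SVP.

B: How far has C1-N2 come in each member?

A: Side by side, the share of its change in bond order that C1-N2 has made at the transition state of the ethyl member, 9%, and that at the transition state of the 4-fluorophenyl member, 7%, are about the same.

B: Where do the two saddle points lie along the path?

A: The transition state is early in both members.

B: And where does the step end, once the ring is closed?

A: For the two products, the reaction energy in electronic energy between the minima at the two ends of the path at ωB97M-V/def2-TZVP//B3LYP-D3(BJ)/def2-SVP in the gas phase for the ethyl member, -65.7 kcal/mol, and that for the 4-fluorophenyl member, -65.8 kcal/mol, are about the same.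

B: What do the barriers look like with the method used for the geometries?

A: There the calculation has a 2.6 kcal/mol barrier in electronic energy above the minimum at the reactant end of the path at B3LYP-D3(BJ)/def2-SVP in the gas phase for the 4-fluorophenyl member. Beside it stands a 2.1 kcal/mol barrier in electronic energy above the minimum at the reactant end of the path at B3LYP-D3(BJ)/def2-SVP in the gas phase for the ethyl member.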